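`[N-:1]=[N+:7]=[O:8].C[C:4](CC#N)=[CH2:3]>>C[C@:4]1(CC#N)[N:1]=[N:7][O:8][CH2:3]1`

`[N-:1]=[N+:7]=[O:8].CC(C)(C)O[C:4](C)=[CH2:3]>>CC(C)(C)O[C@:4]1(C)[N:1]=[N:7][O:8][CH2:3]1`

One class holds both reactions shown: taken from left to right as drawn, either one is a 1,3-dipolar cycloaddition of nitrous oxide to an alkene.

The single change between the two structures lies on C4: the cyanomethyl member carries a cyanomethyl group there, and the tert-butoxy member carries a tert-butoxy group, joined to C4 through its oxygen atom. The left-hand side of each reaction holds two separate molecules. One is nitrous oxide, the same in both members, with its atoms in the chain N1, N7, O8. The other is an alkene with the double bond C3-C4, in which C3 is a terminal methylene carbon and C4 bears the changed group and a methyl group. The right-hand side of each reaction holds one molecule, with a five-membered ring of C3, C4, N1, N7 and O8. The description of the bonds is the same for both members. Two new bonds stand on the right-hand side: O8-C3 forms, and N1-C4 forms. C3-C4 drops to a single bond, and O8-N7 drops to a single bond. No bond between two atoms is gone. The changed group therefore sits on an atom whose bonds change, on each side: on an alkene carbon on the left, and on the ring carbon bonded to N1 on the right.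

Either member's reaction energy is a difference between the separate, relaxed molecules of the two sides: right-hand side less left-hand side; the reaction energies compared are electronic ones, from the single level B3LYP-D3(BJ)/def2-SVP; the same structures, those optimised in the gas phase, are used in both media; which member has the lower, that is the more negative, reaction energy is said only for differences above 1.0 kcal/mol.

In the gas phase the cyanomethyl member shows a reaction energy of -6.8 kcal/mol, the tert-butoxy member one of -5.0 kcal/mol: a difference of 1.8 kcal/mol, and the cyanomethyl member lies lower.

For the reaction energy in a conductor-like polarizable continuum model of acetonitrile the calculation returns -8.6 kcal/mol for the cyanomethyl member and -6.3 kcal/mol for the tert-butoxy member; the two differ by 2.3 kcal/mol, with the cyanomethyl member the lower.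

The tert-butoxy member's reaction energy less the cyanomethyl member's equals the energy of an exchange on paper, in which the tert-butoxy member's reaction runs forwards and the cyanomethyl member's backwards.

From the gas phase to the conductor-like model of acetonitrile, -1.8 kcal/mol is the shift of the cyanomethyl member's reaction energy and -1.3 kcal/mol that of the tert-butoxy member's; the difference was +1.8 kcal/mol and becomes +2.3 kcal/mol: a change of 0.5 kcal/mol.

Within the class (242 counted pairs from 211 reactions), this change of medium shifts a reaction energy by 1.8 kcal/mol and the difference within a pair by 0.6 kcal/mol, median sizes; in eight pairs out of ten the difference changes by at most 1.3 kcal/mol; ranking is possible in the gas phase for 177 pairs: in the conductor-like model of acetonitrile the ranking comes out the same in 161, opposite in 1, too close to call in 15; this pair is one of the pairs counted for the class.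

Given a further pair from this class, the difference in the conductor-like model of acetonitrile can be put equal to the one in the gas phase, a rule that is off by 1.3 kcal/mol or less eight times out of ten; the ranking is kept in 161 of 177 ranked pairs; single reaction energies are shifted at least twice as much, 1.8 kcal/mol against 0.6 kcal/mol in the median; the counts compare one setting with the other and give no verdict on the continuum model.

The rule, applied to this pair, misses by 0.5 kcal/mol, within the 1.3 kcal/mol allowed; in the gas phase as in the conductor-like model of acetonitrile, the lower reaction energy belongs to the cyanomethyl member.

How often such an estimate holds was counted on some computed cases of the class; for further cases it may hold less often.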